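The forecaster could see the structures, the bonds that change, the level and the medium. It could see no number of the calculation.

What does the drawing hold? The step runs `C[CH:8]=[N+:4]=[N-:3].C[C:7](C)=[CH:2]C1CCC1>>C[C@H:8]1[N:4]=[N:3][C:7](C)(C)[C@H:2]1C1CCC1`. As drawn, from left to right, this step is a 1,3-dipolar cycloaddition of a diazo compound to an alkene. Partner A is `C[CH:8]=[N+:4]=[N-:3]`, which bears N3, N4 and C8, and partner B is `C[C:7](C)=[CH:2]C1CCC1`, which bears C2 and C7.

Which atoms have to connect? C8-C2 and N3-C7 form, and a ring of five atoms closes. In partner A, C8 carries one methyl group, and N3 is the terminal nitrogen, joined to N4. In partner B, C7 carries two methyl groups, and C2 carries one hydrogen and the cyclobutyl group.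

How high should the barrier be? The forecaster reasoned that the alkene carried no electron-withdrawing group. It reasoned that the methyl group on C8 would make the dipole a somewhat better nucleophile. It guessed its barrier from these two points.

How long should the two forming bonds be at the transition state? The forecaster reasoned that C8 would be the nucleophilic end of the dipole. It expected C8 to seek C2 and N3 to reach C7 in the weaker interaction. It argued that the two methyl groups on C7 would make that end the harder one to reach. C8-C2 should therefore be the shorter bond at that point, and N3-C7 should be the longer one.

Where on the path should the transition state lie? The forecaster reasoned that the step would be strongly exothermic. It concluded that the transition state would come early.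

Now the calculation. The level is ωB97M-V/def2-TZVP//B3LYP-D3(BJ)/def2-SVP in the gas phase, the energies are given in electronic energy and a barrier is counted from the separated molecules, unless something else is named. Between the two sides of the step lies a reaction energy of -41.7 kcal/mol at ωB97M-V/def2-TZVP//B3LYP-D3(BJ)/def2-SVP in the gas phase, in electronic energy, between the separate, relaxed molecules of the two sides.

How high is the climb to the saddle point? Keeping the structures of the saddle point and of the minima on both sides as B3LYP-D3(BJ)/def2-SVP gave them, the barrier in electronic energy above the separated molecules in the gas phase is 13.3 kcal/mol at B3LYP-D3(BJ)/def2-SVP, 22.4 kcal/mol at B3LYP/6-31G(d), 12.3 kcal/mol at B3LYP-D3(BJ)/6-31G(d), 15.8 kcal/mol at M06-2X/6-311+G(d,p) and 16.9 kcal/mol at ωB97M-V/def2-TZVP. The blind forecast of 22.0 kcal/mol for the barrier in electronic energy above the separated molecules at ωB97M-V/def2-TZVP//B3LYP-D3(BJ)/def2-SVP in the gas phase lies 5.1 kcal/mol over the calculated value.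

What does the climb ask of each partner's shape? The electronic distortion energy of partner A at B3LYP-D3(BJ)/def2-SVP in the gas phase, 19.3 kcal/mol, is larger than that of partner B, 9.7 kcal/mol. Next comes an electronic interaction energy of -15.6 kcal/mol between the two distorted partners at the transition state at B3LYP-D3(BJ)/def2-SVP in the gas phase.

Where do the frontier orbitals of the two partners lie? Partner A has the HOMO of partner A at -5.7 eV at B3LYP-D3(BJ)/def2-SVP and the LUMO of partner A at -1.2 eV at B3LYP-D3(BJ)/def2-SVP. Partner B has the HOMO of partner B at -6.3 eV at B3LYP-D3(BJ)/def2-SVP and the LUMO of partner B at 0.5 eV at B3LYP-D3(BJ)/def2-SVP. Across the two partners, the gap from the HOMO of partner A to the LUMO of partner B at B3LYP-D3(BJ)/def2-SVP, 6.2 eV, is larger than the gap from the HOMO of partner B to the LUMO of partner A at B3LYP-D3(BJ)/def2-SVP, 5.1 eV.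

What do the forming bonds measure? The saddle point, which has a single imaginary frequency of 443i cm-1, shows a C8-C2 distance of 2.32 Å at the transition state. The forecast of 2.22 Å for C8-C2 is 0.10 Å shorter than the calculated value and counts as a hit. It also has an N3-C7 distance of 2.25 Å. The forecast of 2.60 Å for N3-C7 is 0.35 Å longer than the calculated value. The guess that C8-C2 would be the shorter forming bond at the transition state does not hold: N3-C7 is the shorter one. The product end has a C8-C2 distance of 1.55 Å at the product end of the path and an N3-C7 distance of 1.50 Å.

The bond orders are of Wiberg's kind, in the IAO basis and the charges are IAO charges, at B3LYP-D3(BJ)/def2-SVP. How far have the bonds come at the saddle point? The two new bonds show a bond order of 0.33 for C8-C2 at the transition state and a bond order of 0.28 for N3-C7. Within the partners there stand a bond order of 1.28 for C8-N4, a bond order of 1.53 for C2-C7 and a bond order of 2.25 for N4-N3. C8-C2 has made 34% of its change in bond order, and N3-C7 has made 30% of its change in bond order. The two forming bonds have made 32% of their change in bond order on average. C8-C2 and N3-C7 are about equally far along at the transition state, with a synchronicity of 0.94 at the transition state. The blind forecast that the transition state would be early holds: the transition state is early.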